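Which bonds have to be made, and which have to change, in `O=C(C(F)(F)F)[C:5]#[N+:6][S-:2].C1CC[C:9](=[O:7])C1>>O=C(C(F)(F)F)[C:5]1=[N:6][S:2][C:9]2(CCCC2)[O:7]1`? As drawn, from left to right, this step is a 1,3-dipolar cycloaddition of a nitrile sulfide to a carbonyl group.

Two bonds form: C5-O7 and S2-C9. Two bonds already present change as well: C5-N6 drops to a double bond, and O7-C9 drops to a single bond. No bond breaks outright.

So what are the two molecules? Take the one on the left. Its reacting part is a chain of three atoms, C5, N6 and S2. C5 is triply bonded to N6, N6 carries a formal positive charge, and S2 carries a formal negative charge. S2 has N6 as its sole neighbour, and that leaves the sulfur open at the end of the chain. What sits at C5 beyond N6? A trifluoroacetyl group: a carbonyl carbon with its own oxygen, joined to a trifluoromethyl group. That carbonyl stands unchanged on both sides of the arrow, and so do its three fluorines.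

The molecule on the right is cyclopentanone, a ring of five carbons. C9 is the ring's carbonyl carbon, doubly bonded to O7. And what sits at C9? Two ring methylene groups, one on each side. O7 has C9 as its sole neighbour. Neither C5, S2, C9 nor O7 bears a hydrogen.

Now look at how the pairs run. The carbon end of the chain, C5, bonds to the oxygen O7, and the sulfur end, S2, bonds to the carbonyl carbon C9.

The product holds a new five-membered ring, which shares a single carbon with the carbocycle. C5 bears O7, the trifluoroacetyl group and a double bond to N6. N6 and S2 carry no formal charge. C9 bears S2, O7 and its two ring methylene groups, so it is the spiro atom.

Both barriers count from the separated molecules, at B3LYP-D3(BJ)/def2-SVP, with geometries and harmonic frequencies of that level, as ideal gases at 298.15 K and 1 atm each; in this class two molecules meet at the saddle point. From electronic to Gibbs free energy a barrier adds three changes: zero-point energy, thermal enthalpy, and entropy times minus the temperature. A correction of +14.6 kcal/mol leads from 4.1 kcal/mol in electronic energy to 18.7 kcal/mol in free energy. The entropy term alone comes to +14.2 kcal/mol: at the saddle point two molecules move as one unit, and free motion has turned into vibration. Four in five of 42 counted reactions of the class show a correction from +12.3 kcal/mol to +15.1 kcal/mol, median +13.8 kcal/mol; here it lies inside that range. Adding 13.8 kcal/mol to the electronic barrier of each of these reactions gave the one in free energy to within 1.5 kcal/mol in at least four cases in five: the margin to keep. Here: 17.9 kcal/mol by the sum, 18.7 kcal/mol by the calculation: 0.8 kcal/mol apart, inside the margin.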